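`C[c:5]1[n:2][n:4](-c2cccc(-c3ccncc3)c2)[c:7](=O)[o:8]1`

C5-O8 and N4-C7 are the two bonds to mark on this drawing: `C[c:5]1[n:2][n:4](-c2cccc(-c3ccncc3)c2)[c:7](=O)[o:8]1>>C[C:5]#[N+:2][N-:4]c1cccc(-c2ccncc2)c1.O=[C:7]=[O:8]`. The step drawn here, read from left to right, is a loss of carbon dioxide from a 1,3,4-oxadiazol-2(3H)-one to a nitrile imine.

The starting material is `C[c:5]1[n:2][n:4](-c2cccc(-c3ccncc3)c2)[c:7](=O)[o:8]1`, a five-membered ring built from two carbons, two nitrogens and one oxygen, with a carbonyl group on one of the ring carbons. Going round the ring by label, C5 is joined to N2, N2 to N4, N4 to C7, C7 to O8, and O8 back to C5. C7 is the carbonyl carbon, and its exocyclic oxygen carries no label.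

Next, the groups on these atoms. C5 bears a methyl group. N4 bears an aryl group: a benzene ring joined to N4 through one of its carbons, with a pyridine ring in the meta position of that benzene ring. The pyridine ring is attached through the carbon para to its nitrogen. N2 and O8 bear no substituent. The methyl group therefore stands on one end of C5-O8, and the aryl group stands on one end of N4-C7.

Now the bookkeeping, atom by atom. C5-O8 breaks and N4-C7 breaks, in the same step, and that cuts the ring in two places. C7, O8 and the carbonyl oxygen come away as one unit, drawn as `O=[C:7]=[O:8]`, where C7-O8 is a double bond. C7 then has two oxygens as its neighbours, the carbonyl oxygen and O8, and nothing else.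

The other fragment is the open chain `C[C:5]#[N+:2][N-:4]c1cccc(-c2ccncc2)c1`, which runs from the methyl group through C5, N2 and N4 to the aryl group. C5 keeps the methyl carbon and N2 as neighbours and parts from O8. N4 keeps N2 and the aryl carbon and parts from C7. N2 has the same two neighbours, C5 and N4, in the ring and in the chain. In this chain C5-N2 is drawn as a triple bond, N2 carries a formal plus charge and N4 a formal minus charge, and the molecule as a whole is neutral. The benzene ring, the pyridine ring and the methyl group come through the step with their own bonds untouched.

How far a bond has come means the share that it has made of its change in Wiberg bond order between the path's two ends; energies are electronic, at B3LYP-D3(BJ)/def2-SVP, in the gas phase, counted from the minimum at the reactant end of the path. 53.8 kcal/mol is the barrier, +37.8 kcal/mol the reaction energy. The saddle point has C5-O8 at 2.30 Å (bond order 0.15) and N4-C7 at 1.77 Å (bond order 0.53). On the mean the two breaking bonds have come 70% of their way at the saddle point; the 44 steps of its class computed alike show a median of 70%, eight of ten between 68% and 70%: this step lies at the upper edge of that span, within a point of its end. These steps split at their median reaction energy, +37.1 kcal/mol: the less uphill half has its saddle points at a median of 70%, the other half at 70%: within a point of each other: in this class the two halves do not part; this step is of the more uphill half. Three classes, computed alike and ordered by their median reaction energies, each with that median and, behind it, the median of how far the bonds have come at its saddle points: 39 steps of the kind a gas-phase shift of a hydrogen from oxygen to silicon within the Lewis adduct of a silylene with a single water or alcohol molecule, the second half of the insertion into the O-H bond: -55.9 kcal/mol, 60%; 167 steps of the kind a loss of carbon dioxide from a beta-lactone ([2+2] cycloreversion to an alkene): -14.9 kcal/mol, 59%; this step's own class, 44 steps: +37.1 kcal/mol, 70%. In 98 of every 100 steps of this step's class the bond that stands in C5-O8's place is further along at the saddle point than the one in N4-C7's, in 0 the other way round; in 2 the two are level or no call can be made; in this step C5-O8 is the further along. A next step of this step's class has 2 points to allow for around the class's median: eight of ten or more of its steps keep within that.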